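`CC[N:7]=[C:2]=NC.[O:4]=[CH:1][OH:8]`

Notes to self on one saddle point and its many barriers. C2 sits between two nitrogens and is double-bonded to both; N7 carries the ethyl group, and the other nitrogen carries the methyl group. In the other molecule, C1 bears one hydrogen, the doubly bonded O4 and the hydroxyl oxygen O8, which holds H8. The reaction as drawn is `CC[N:7]=[C:2]=NC.[O:4]=[CH:1][OH:8]>>CC[NH:7]/[C:2](=N/C)[O:4][CH:1]=[O:8]`. The step drawn here, read from left to right, is an addition of a carboxylic acid to a carbodiimide over a ring of six, giving the O-acylisourea. Reading the two sides against each other: N7-H8 and C2-O4 form, and O8-H8 breaks. N7-C2 drops to a single bond, O4-C1 drops to a single bond, and C1-O8 rises to a double bond.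

What is open: how high is the saddle point, in which kind of energy, and counted from what?

Start with the plainest convention. What follows is electronic energy at ωB97M-V/def2-TZVP on geometries from B3LYP-D3(BJ)/def2-SVP in the gas phase, with each barrier counted from the separated molecules, wherever nothing else is named. The calculation gives a barrier of 5.5 kcal/mol at ωB97M-V/def2-TZVP//B3LYP-D3(BJ)/def2-SVP in the gas phase, in electronic energy, above the separated molecules. Zero-point energy comes next, with a barrier of 5.2 kcal/mol at ωB97M-V/def2-TZVP//B3LYP-D3(BJ)/def2-SVP in the gas phase, in electronic energy with zero-point energy, above the separated molecules. Enthalpy stands at a barrier of 4.6 kcal/mol at ωB97M-V/def2-TZVP//B3LYP-D3(BJ)/def2-SVP in the gas phase, in enthalpy, above the separated molecules.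

Next comes the quantity that enters a rate expression: the climb to the saddle point at a stated temperature. Here the computed value is a barrier of 17.1 kcal/mol at ωB97M-V/def2-TZVP//B3LYP-D3(BJ)/def2-SVP in the gas phase, in free energy (harmonic, 1 atm), above the separated molecules. The Grimme treatment of the low modes brings a barrier of 17.5 kcal/mol at ωB97M-V/def2-TZVP//B3LYP-D3(BJ)/def2-SVP in the gas phase, in free energy (low modes after Grimme, 1 atm), above the separated molecules. Now the standard state: the harmonic treatment on the molar scale has a barrier of 15.2 kcal/mol at ωB97M-V/def2-TZVP//B3LYP-D3(BJ)/def2-SVP in the gas phase, in free energy (harmonic, 1 M), above the separated molecules. With the Grimme low modes on that scale, the figure is a barrier of 15.6 kcal/mol at ωB97M-V/def2-TZVP//B3LYP-D3(BJ)/def2-SVP in the gas phase, in free energy (low modes after Grimme, 1 M), above the separated molecules.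

Up to here, every count starts at the separated molecules. The two partners also form a complex, and that is a second zero. From it, the calculation has a barrier of 16.3 kcal/mol at ωB97M-V/def2-TZVP//B3LYP-D3(BJ)/def2-SVP in the gas phase, in electronic energy, above the complex of the two partners. The free-energy counterpart on the molar scale is a barrier of 15.6 kcal/mol at ωB97M-V/def2-TZVP//B3LYP-D3(BJ)/def2-SVP in the gas phase, in free energy (harmonic, 1 M), above the complex of the two partners.

How far apart do the two zeros lie? Counted from the complex of the two partners the barrier in electronic energy at B3LYP-D3(BJ)/def2-SVP in the gas phase is 15.6 kcal/mol higher than counted from the separated molecules. The depth of the complex is no sharp number here: in a double-zeta basis close partners borrow each other's basis functions, and that lowers both the complex and the transition state by a few kcal/mol against the separated molecules.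

Where does the step lead? The path ends with a -5.3 kcal/mol reaction energy at B3LYP-D3(BJ)/def2-SVP in the gas phase, in electronic energy, between the minima at the two ends of the path. The calculation also has a -7.1 kcal/mol reaction energy at ωB97M-V/def2-TZVP//B3LYP-D3(BJ)/def2-SVP in the gas phase, in electronic energy, between the minima at the two ends of the path.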